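Which groups sit on the reacting atoms of `C/[N+:8]([CH2-:9])=[CH:7]/c1ccccc1.C[C:3]#[C:6]Br>>C[N:8]1[CH2:9][C:3](C)=[C:6](Br)[C@H:7]1c1ccccc1`? In the dipole, C7 carries a phenyl group, C9 is a bare methylene end, and N8 between them carries a methyl group. In the alkyne, C3 bears a methyl group and C6 bears bromine.

What must change? Two bonds form, C7-C6 and C9-C3. C7-N8 drops to a single bond. C6-C3, a triple bond as drawn, is a double bond in the product. The product ring holds five atoms: N8, C9, C3, C6 and C7.

The step drawn here, read from left to right, is a 1,3-dipolar cycloaddition of an azomethine ylide to an alkyne.

How hard should this be? The forecaster reasoned that the alkyne carries no conjugating acceptor such as a carbonyl group, so the addition should not be especially fast. It expected the methyl group on the internal alkyne to raise the barrier. The forecaster judged the ylide to be a reactive, high-energy dipole that should bring the barrier down somewhat.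

How much energy should the step release? The forecaster reasoned that turning a triple bond and a dipole into two new bonds and a ring double bond should be strongly exothermic. It reasoned that counting from the separated dipole should make the drop larger still.

The setting, unless another is named: electronic energy, ωB97M-V/def2-TZVP//B3LYP-D3(BJ)/def2-SVP, the gas phase, with a barrier measured from the separated molecules.

How high is the barrier? The calculation finds a 2.4 kcal/mol barrier at ωB97M-V/def2-TZVP//B3LYP-D3(BJ)/def2-SVP in the gas phase, in electronic energy, above the separated molecules. The blind forecast of 13.0 kcal/mol for the barrier in electronic energy above the separated molecules at ωB97M-V/def2-TZVP//B3LYP-D3(BJ)/def2-SVP in the gas phase came out 10.6 kcal/mol too high.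

What does zero-point energy do? The step now shows a 3.5 kcal/mol barrier at ωB97M-V/def2-TZVP//B3LYP-D3(BJ)/def2-SVP in the gas phase, in electronic energy with zero-point energy, above the separated molecules. Going from electronic energy to electronic energy with zero-point energy at B3LYP-D3(BJ)/def2-SVP in the gas phase raises the barrier, counted from the separated molecules, by 1.1 kcal/mol.

And enthalpy? Here the step has a 3.2 kcal/mol barrier at ωB97M-V/def2-TZVP//B3LYP-D3(BJ)/def2-SVP in the gas phase, in enthalpy, above the separated molecules. Going from electronic energy to enthalpy at B3LYP-D3(BJ)/def2-SVP in the gas phase moves the barrier, counted from the separated molecules, by 0.8 kcal/mol: the two values count as about the same.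

What of free energy? The calculation arrives at a 15.3 kcal/mol barrier at ωB97M-V/def2-TZVP//B3LYP-D3(BJ)/def2-SVP in the gas phase, in free energy (harmonic, 1 atm), above the separated molecules. Going from electronic energy to free energy (harmonic, 1 atm) at B3LYP-D3(BJ)/def2-SVP in the gas phase raises the barrier, counted from the separated molecules, by 12.9 kcal/mol.

How are the soft vibrations handled? The treatment of low modes after Grimme gives each vibration an entropy between that of a harmonic oscillator and that of a free rotor, closer to the rotor the softer the vibration, while zero-point energy and enthalpy stay harmonic. This treatment yields a 16.1 kcal/mol barrier at ωB97M-V/def2-TZVP//B3LYP-D3(BJ)/def2-SVP in the gas phase, in free energy (low modes after Grimme, 1 atm), above the separated molecules. Going from electronic energy to free energy (low modes after Grimme, 1 atm) at B3LYP-D3(BJ)/def2-SVP in the gas phase raises the barrier, counted from the separated molecules, by 13.7 kcal/mol.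

What remains is the standard state. The harmonic treatment then yields a 13.4 kcal/mol barrier at ωB97M-V/def2-TZVP//B3LYP-D3(BJ)/def2-SVP in the gas phase, in free energy (harmonic, 1 M), above the separated molecules. Going from electronic energy to free energy (harmonic, 1 M) at B3LYP-D3(BJ)/def2-SVP in the gas phase raises the barrier, counted from the separated molecules, by 11.0 kcal/mol. Grimme's treatment yields a 14.2 kcal/mol barrier at ωB97M-V/def2-TZVP//B3LYP-D3(BJ)/def2-SVP in the gas phase, in free energy (low modes after Grimme, 1 M), above the separated molecules. Going from electronic energy to free energy (low modes after Grimme, 1 M) at B3LYP-D3(BJ)/def2-SVP in the gas phase raises the barrier, counted from the separated molecules, by 11.8 kcal/mol.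

Where does the step lead? The step has a reaction energy of -92.4 kcal/mol at ωB97M-V/def2-TZVP//B3LYP-D3(BJ)/def2-SVP in the gas phase, in electronic energy, between the separate, relaxed molecules of the two sides. The blind forecast of -60.0 kcal/mol for the reaction energy in electronic energy between the separate, relaxed molecules of the two sides at ωB97M-V/def2-TZVP//B3LYP-D3(BJ)/def2-SVP in the gas phase came out 32.4 kcal/mol too high. The path has a reaction energy of -86.0 kcal/mol at ωB97M-V/def2-TZVP//B3LYP-D3(BJ)/def2-SVP in the gas phase, in electronic energy, between the minima at the two ends of the path. The same path has a reaction energy of -79.8 kcal/mol at B3LYP-D3(BJ)/def2-SVP in the gas phase, in electronic energy, between the minima at the two ends of the path.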